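I start with what is drawn. The azide `[N-:8]=[N+:4]=[N:9]c1ccc(C(F)(F)F)cc1` has N9 bonded to the aryl ring, N4 in the middle and N8 at the free end. A trifluoromethyl group sits on the ring opposite N9. The alkyne `[CH:5]#[C:3]COC` has C5 carrying a hydrogen and C3 carrying the methoxymethyl group. The product is `COC[c:3]1[cH:5][n:9](-c2ccc(C(F)(F)F)cc2)[n:4][n:8]1`. N9-C5 forms and N8-C3 forms, so a five-membered ring closes.

How high is the climb? The forecaster reasoned that both partners must bend on the way up, and it thought that this bending would dominate the cost. The forecaster judged the trifluoromethyl group to make the azide a somewhat better partner, and it thought the methoxymethyl group would perturb the triple bond only weakly. For the overall energy, the forecaster argued that two pi bonds would be traded for two sigma bonds, and that the new ring should add stabilisation of its own.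

Before any energy I fix the convention: barriers are counted from the separated molecules; unless something else is named they are given in electronic energy, in the gas phase, at ωB97M-V/def2-TZVP//B3LYP-D3(BJ)/def2-SVP. For this saddle point the calculation finds a barrier of 18.7 kcal/mol in electronic energy above the separated molecules at ωB97M-V/def2-TZVP//B3LYP-D3(BJ)/def2-SVP in the gas phase. On the height of the climb, the blind forecast of 23.0 kcal/mol for the barrier in electronic energy above the separated molecules at ωB97M-V/def2-TZVP//B3LYP-D3(BJ)/def2-SVP in the gas phase lies 4.3 kcal/mol over the calculated value. The blind forecast of -58.0 kcal/mol for the reaction energy in electronic energy between the separate, relaxed molecules of the two sides at ωB97M-V/def2-TZVP//B3LYP-D3(BJ)/def2-SVP in the gas phase lies 14.4 kcal/mol over the calculated value.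

Now I change the kind of energy, one step at a time. Zero-point energy comes next: going from electronic energy to electronic energy with zero-point energy at B3LYP-D3(BJ)/def2-SVP in the gas phase moves the barrier, counted from the separated molecules, by 0.5 kcal/mol, which counts as about the same. Then the thermal terms: going from electronic energy to enthalpy at B3LYP-D3(BJ)/def2-SVP in the gas phase moves the barrier, counted from the separated molecules, by 0.3 kcal/mol, which counts as about the same. Free energy is the next stop. There I get a barrier of 30.8 kcal/mol in free energy (harmonic, 1 atm) above the separated molecules at ωB97M-V/def2-TZVP//B3LYP-D3(BJ)/def2-SVP in the gas phase. I treat the low modes differently and arrive at a barrier of 32.4 kcal/mol in free energy (low modes after Grimme, 1 atm) above the separated molecules at ωB97M-V/def2-TZVP//B3LYP-D3(BJ)/def2-SVP in the gas phase.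

One setting remains. The standard state of a free energy for dissolved species is a fixed concentration of one mole per litre for every species, in place of a fixed gas pressure. With the harmonic treatment and that standard state, the same saddle point carries a barrier of 28.9 kcal/mol in free energy (harmonic, 1 M) above the separated molecules at ωB97M-V/def2-TZVP//B3LYP-D3(BJ)/def2-SVP in the gas phase.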